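Start by reading which groups sit at the reacting atoms in this reaction: `CCC[C:2](=O)[O:8]/[CH:7]=[CH:5]\[CH:3]=[N:1]\C>>CCC[C:2](=O)[N:1](C)/[CH:3]=[CH:5]\[CH:7]=[O:8]`. As drawn, from left to right, this step is a 1,5-shift of an acyl group from oxygen to nitrogen.

What do you find on the left? The molecule is an enol ester of butanoic acid that also holds an imine. C2 is the carbonyl carbon of that ester: it carries its carbonyl oxygen, a propyl chain and O8. O8 links C2 to C7, and C7, which bears one hydrogen, is double-bonded to C5. C5 is joined by a single bond to C3, and C3 is double-bonded to N1, the imine nitrogen, which carries a methyl group. Which bonds change? N1-C2 forms and O8-C2 breaks. C3-C5 rises to a double bond, and so does C7-O8. N1-C3 drops to a single bond, and so does C5-C7. What do you have on the right, then? You have an amide at C2, whose nitrogen N1 bears the methyl group and C3, and an aldehyde at C7, with O8 as its carbonyl oxygen.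

Every barrier here is an electronic energy at B3LYP-D3(BJ)/def2-SVP; the zero of every barrier is the reactant at its lowest located minimum; the structures are the gas-phase ones throughout, and a solvent model is laid on them in single-point calculations. From the gas phase to a conductor-like polarizable continuum model of acetonitrile this step's barrier goes from 12.8 kcal/mol to 10.7 kcal/mol: the change of medium shifts the barrier by -2.1 kcal/mol. Taking the 155 counted steps of the class together, the shift of the barrier has -1.8 kcal/mol as its median and -2.9 kcal/mol to -0.5 kcal/mol as the span of eight in ten; this step is one of the counted; it lies within that span. For a further step that belongs to this class, to get the barrier in the conductor-like model of acetonitrile, take 1.8 kcal/mol off the one in the gas phase; the margin on that is 1.3 kcal/mol, the farthest that the span runs from its median; the margin takes up the spread of the shift: how near a continuum model comes to a real solvent is another matter; at 1.3 kcal/mol the margin is over half of the median's 1.8 kcal/mol: the rule says which way the barrier shifts rather than how far. For the step at hand, 12.8 kcal/mol less 1.8 kcal/mol gives 11.0 kcal/mol; the calculation in the conductor-like model of acetonitrile gives 10.7 kcal/mol; the gap, 0.3 kcal/mol, lies inside the margin; without the 1.8 kcal/mol of the rule the gap is 2.1 kcal/mol.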